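Question: for the shift of one hydrogen between two neighbouring ring carbons in `N[c:4]1[cH:7][cH:1][nH]c1O`, how high is the barrier, and how much does that number move when the level of theory is changed?

Two bonds to hydrogen carry the step. C7-H7 breaks and C1-H7 forms. With its labels the reaction is written `N[c:4]1c(O)[nH][cH:1][cH:7]1>>N[C:4]1=[C-:7][CH2:1]N[C+]1O`. In the reactant `N[c:4]1c(O)[nH][cH:1][cH:7]1` the ring has five atoms: the nitrogen that bears a hydrogen, the carbon that bears the hydroxyl group, C4 with the amino group, C7 with H7, and C1 with a hydrogen of its own. C1 is bonded to C7 and to the ring nitrogen; C7 is bonded to C1 and to C4. H7 therefore moves from one carbon to the carbon directly beside it. In the product `N[C:4]1=[C-:7][CH2:1]N[C+]1O` C1 holds two hydrogens, C7 holds none and is drawn with a negative formal charge, and the carbon with the hydroxyl group is drawn with a positive formal charge. The five-membered ring itself stays closed throughout.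

At the saddle point the reacting atoms C1, C7 and H7 form a ring of three atoms. The saddle point and the minima on both sides of it were optimised at B3LYP-D3(BJ)/def2-SVP in the gas phase; each other level is a single point on those structures.

What remains open are the heights. How high is the climb from the reactant to this three-membered arrangement? Where does the charge-separated product lie against the reactant? And how much does each answer depend on the level chosen?

On the convention, energies are given in electronic energy at B3LYP-D3(BJ)/def2-SVP in the gas phase, unless something else is named, and a barrier is counted from the minimum at the reactant end of the path. For the climb the calculation gives a barrier of 67.2 kcal/mol in electronic energy above the minimum at the reactant end of the path at B3LYP-D3(BJ)/def2-SVP in the gas phase. For the product end it gives a reaction energy of 48.0 kcal/mol in electronic energy between the minima at the two ends of the path at B3LYP-D3(BJ)/def2-SVP in the gas phase.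

The nearest level by name is the same functional and basis set with the dispersion term left out. There the calculation gives a barrier of 67.1 kcal/mol in electronic energy above the minimum at the reactant end of the path at B3LYP/def2-SVP//B3LYP-D3(BJ)/def2-SVP in the gas phase, along with a reaction energy of 48.1 kcal/mol in electronic energy between the minima at the two ends of the path at B3LYP/def2-SVP//B3LYP-D3(BJ)/def2-SVP in the gas phase. As for the term itself, at B3LYP-D3(BJ)/def2-SVP, in electronic energy, the D3(BJ) dispersion term moves the barrier, counted from the minimum at the reactant end of the path, by 0.1 kcal/mol, which counts as about the same.

Next comes another functional with another basis set. The calculation gives a barrier of 66.4 kcal/mol in electronic energy above the minimum at the reactant end of the path at M06-2X/def2-TZVP//B3LYP-D3(BJ)/def2-SVP in the gas phase, and for the product end a reaction energy of 48.6 kcal/mol in electronic energy between the minima at the two ends of the path at M06-2X/def2-TZVP//B3LYP-D3(BJ)/def2-SVP in the gas phase. Against the level of the geometry, going from B3LYP-D3(BJ)/def2-SVP to M06-2X/def2-TZVP//B3LYP-D3(BJ)/def2-SVP, in electronic energy in the gas phase, moves the barrier, counted from the minimum at the reactant end of the path, by 0.8 kcal/mol, which counts as about the same.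

The third functional uses that same second basis set. Here the calculation gives a barrier of 64.4 kcal/mol in electronic energy above the minimum at the reactant end of the path at ωB97M-V/def2-TZVP//B3LYP-D3(BJ)/def2-SVP in the gas phase, and beside it a reaction energy of 45.2 kcal/mol in electronic energy between the minima at the two ends of the path at ωB97M-V/def2-TZVP//B3LYP-D3(BJ)/def2-SVP in the gas phase. Against the level of the geometry, going from B3LYP-D3(BJ)/def2-SVP to ωB97M-V/def2-TZVP//B3LYP-D3(BJ)/def2-SVP, in electronic energy in the gas phase, lowers the barrier, counted from the minimum at the reactant end of the path, by 2.8 kcal/mol.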